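How far along its path does the saddle point of this step lie, and does the step go with others of its class?

Let us begin with the groups on and next to the reacting atoms, read straight off the reaction as drawn: `CC(C)[n:7]1[n:8][c:5](-c2ccccc2)[o:3][c:2]1=O>>CC(C)[N-:7][N+:8]#[C:5]c1ccccc1.O=[C:2]=[O:3]`. N7 carries an isopropyl group, attached through the central carbon of that group. C5 carries a phenyl group, attached directly to the ring. C2 carries a carbonyl oxygen outside the ring, an atom with no label of its own. N8 and O3 carry no group at all. As drawn, from left to right, this step is a loss of carbon dioxide from a 1,3,4-oxadiazol-2(3H)-one to a nitrile imine.

Now take the molecules one at a time. The reactant, `CC(C)[n:7]1[n:8][c:5](-c2ccccc2)[o:3][c:2]1=O`, is a five-membered ring of two nitrogens, two carbons and one oxygen. Walk round it by the labels: N7 is bonded to N8, N8 to C5, C5 to O3, O3 to C2, and C2 back to N7. The two nitrogens are neighbours, and O3 stands between the two carbons. C2 thus has N7, O3 and its carbonyl oxygen as its three neighbours.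

The first product, `CC(C)[N-:7][N+:8]#[C:5]c1ccccc1`, is an open chain: N7, N8 and C5 in a row, with the isopropyl group at one end and the phenyl group at the other. N7 bears a formal negative charge and N8 a formal positive charge, and the molecule as a whole is neutral. The second product, `O=[C:2]=[O:3]`, is carbon dioxide, with C2 at its centre between O3 and the former carbonyl oxygen.

What has to change can now be read from the two sides. Two bonds of the ring break: C5-O3 and N7-C2. These are the two links between the stretch N7, N8, C5 and the stretch C2, O3, so cutting both parts the ring into two fragments. No bond forms between atoms that were apart in the reactant. C2-O3 rises to a double bond, and C5-N8 ends as the triple bond of the chain. N8-N7 is drawn as a single bond on both sides. The isopropyl group stays on N7, the phenyl group stays on C5, and the carbonyl oxygen stays on C2.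

Energies are electronic, at B3LYP-D3(BJ)/def2-SVP in the gas phase, counted from the minimum at the reactant end of the path; how far a bond has come means the share made of its change in Wiberg bond order between the path's two ends. 54.3 kcal/mol up to the saddle point, +42.9 kcal/mol from end to end of the path. At the saddle point C5-O3 measures 2.49 Å (bond order 0.11) and N7-C2 measures 1.66 Å (bond order 0.63). There the two breaking bonds have come 68% of their way on the mean; in its class, 44 steps computed alike, the median is 70% and eight of ten lie between 68% and 70%: this step lies at the lower edge of that span, within a point of its end. Halved at the median of their reaction energies, +37.1 kcal/mol, these steps show a median of 70% at the saddle points of the less uphill half and of 70% in the other half: within a point of each other: in this class the two halves do not part; this step is of the more uphill half. Three classes computed alike, in the order of their median reaction energies, each with that median and with the median of how far the bonds have come at its saddle points: a 1,3-dipolar cycloaddition of a nitrile ylide to an alkyne, 47 steps: -91.4 kcal/mol, 16%; a Claisen-type [3,3]-sigmatropic rearrangement of an allyl vinyl or allyl aryl ether, sulfide or amine, 2,118 steps: -16.3 kcal/mol, 44%; this step's class, 44 steps: +37.1 kcal/mol, 70%. Over the steps of this step's class the bond in C5-O3's place is the further along at the saddle point in 98 of every 100, the one in N7-C2's place in 0; in 2 the two are level or no call can be made; in this step C5-O3 is the further along. In this step's class the bonds have come within 2 points of the class's median in eight of ten or more of the steps: so much to allow for on a next step of the class.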